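Take the ring of atoms in which the bonds change, and start from the drawing: `C[Si](C)(C)[CH:9]=[N+:3]=[N-:8].C[C:2]#[C:6]C(F)F>>C[Si](C)(C)[C@H:9]1[N:3]=[N:8][C:6](C(F)F)=[C:2]1C`. Read the labels with me. C9 carries the trimethylsilyl group and one hydrogen, and it is joined to N3, which is joined to the terminal N8. In the other partner, `C[C:2]#[C:6]C(F)F`, C2 carries a methyl group and C6 a difluoromethyl group. Which bonds must form? Two of them: C9-C2 and N8-C6. C9-N3 drops to a single bond, and C2-C6 is drawn triple on the left and double on the right. At the saddle point the reacting atoms form a ring of five atoms: C9, N3, N8, C6 and C2.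

The step drawn here, read from left to right, is a 1,3-dipolar cycloaddition of a diazo compound to an alkyne.

Where does the geometry come from? The saddle point and the minima on both sides were optimised at B3LYP-D3(BJ)/def2-SVP, and every other level here is a single point on those geometries. Two questions are open for you. How high is the barrier at each level, and how far does the number differ from one level to the next?

Unless the sentence names something else, read every energy as electronic energy at B3LYP-D3(BJ)/def2-SVP in the gas phase and every barrier as measured from the complex of the two partners. Start with the level of the geometry, where the calculation has a 20.2 kcal/mol barrier at B3LYP-D3(BJ)/def2-SVP in the gas phase, in electronic energy, above the complex of the two partners. For the step as a whole you read a -51.3 kcal/mol reaction energy at B3LYP-D3(BJ)/def2-SVP in the gas phase, in electronic energy, between the minima at the two ends of the path.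

What does PBE0-D3(BJ)/def2-SVP give? You find a 19.0 kcal/mol barrier at PBE0-D3(BJ)/def2-SVP//B3LYP-D3(BJ)/def2-SVP in the gas phase, in electronic energy, above the complex of the two partners. The two ends of the path stand apart by a -61.1 kcal/mol reaction energy at PBE0-D3(BJ)/def2-SVP//B3LYP-D3(BJ)/def2-SVP in the gas phase, in electronic energy, between the minima at the two ends of the path. Set against B3LYP-D3(BJ)/def2-SVP, PBE0-D3(BJ)/def2-SVP//B3LYP-D3(BJ)/def2-SVP lowers the barrier, counted from the complex of the two partners, by 1.2 kcal/mol; both barriers are in electronic energy in the gas phase.

Now the basis set changes, with PBE0-D3(BJ)/def2-TZVP. How high is the saddle point there? This single point delivers a 19.3 kcal/mol barrier at PBE0-D3(BJ)/def2-TZVP//B3LYP-D3(BJ)/def2-SVP in the gas phase, in electronic energy, above the complex of the two partners. The ends of the path come out with a -57.4 kcal/mol reaction energy at PBE0-D3(BJ)/def2-TZVP//B3LYP-D3(BJ)/def2-SVP in the gas phase, in electronic energy, between the minima at the two ends of the path. Set against B3LYP-D3(BJ)/def2-SVP, PBE0-D3(BJ)/def2-TZVP//B3LYP-D3(BJ)/def2-SVP moves the barrier, counted from the complex of the two partners, by 0.9 kcal/mol: the two values count as about the same; both barriers are in electronic energy in the gas phase.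

Two further levels remain. Take ωB97M-V/def2-TZVP, which gives you a 21.7 kcal/mol barrier at ωB97M-V/def2-TZVP//B3LYP-D3(BJ)/def2-SVP in the gas phase, in electronic energy, above the complex of the two partners. Beside it stands a -54.7 kcal/mol reaction energy at ωB97M-V/def2-TZVP//B3LYP-D3(BJ)/def2-SVP in the gas phase, in electronic energy, between the minima at the two ends of the path. Set against B3LYP-D3(BJ)/def2-SVP, ωB97M-V/def2-TZVP//B3LYP-D3(BJ)/def2-SVP raises the barrier, counted from the complex of the two partners, by 1.5 kcal/mol; both barriers are in electronic energy in the gas phase.

And M06-2X/def2-TZVP? There the calculation has a 23.3 kcal/mol barrier at M06-2X/def2-TZVP//B3LYP-D3(BJ)/def2-SVP in the gas phase, in electronic energy, above the complex of the two partners. For the whole step you read a -49.9 kcal/mol reaction energy at M06-2X/def2-TZVP//B3LYP-D3(BJ)/def2-SVP in the gas phase, in electronic energy, between the minima at the two ends of the path. Set against B3LYP-D3(BJ)/def2-SVP, M06-2X/def2-TZVP//B3LYP-D3(BJ)/def2-SVP raises the barrier, counted from the complex of the two partners, by 3.1 kcal/mol; both barriers are in electronic energy in the gas phase.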